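`C([N:8](CC#C)[C@@H]1C[C@@H](c2ccccc21)O)C#C.C=C[CH2:4][Br:5]`

N8-C4 and C4-Br5 are the two bonds at stake in `C([N:8](CC#C)[C@@H]1C[C@@H](c2ccccc21)O)C#C.C=C[CH2:4][Br:5]>>c1c2c(ccc1)[C@@H](C[C@@H]2O)[N+:8](CC#C)([CH2:4]C=C)CC#C.[Br-:5]`. N8-C4 forms. C4-Br5 breaks. I read the first partner. N8 carries two three-carbon chains, each ending in a carbon-carbon triple bond, and a ring carbon of a five-membered ring fused to a benzene ring. That five-membered ring also bears a hydroxyl group on another carbon. I read the second partner. C4 is a methylene carbon between Br5 and a vinyl group. In the product N8 carries four carbons and a formal positive charge, and Br5 stands alone as bromide. What happens here is a substitution of halide by a tertiary amine.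

How high is this saddle point? Does the number change with the kind of energy? Does it change with the zero of the count? I fix the convention now: the measure is gas-phase electronic energy, from the isolated molecules, where nothing else is named. The origin of the energies and geometries is OrbMol v2 (a neural network potential).

My reference number for this saddle point is a 26.4 kcal/mol barrier in electronic energy above the separate molecules. The path was followed from one starting conformer.

Now the kind of energy. I go straight to free energy. Low modes after Grimme means that each vibration's entropy lies between that of a harmonic oscillator and that of a free rotor, the softer the vibration the closer to the rotor, while zero-point energy and enthalpy stay harmonic. Free energy (298 K and 1 atm, low modes treated after Grimme) instead of electronic energy raises the barrier measured from the separated molecules by 15.7 kcal/mol. I write the same saddle point down again as a 42.1 kcal/mol barrier in free energy above the separated molecules.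

Now the zero. Two partners offer two candidates: the molecules apart, or the two bound together in one minimum. Counting from the partners' complex instead of the separate molecules puts 7.2 kcal/mol on the electronic barrier. This saddle point then carries a 33.6 kcal/mol barrier in electronic energy above the complex of both partners. It also carries a 35.9 kcal/mol barrier in free energy above the complex of both partners. The potential stands in for ωB97M-V/def2-TZVPD.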